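The step `CNC(=O)[CH2:1][CH2:2][O:7][C:9](SC)=[S:5]>>CNC(=O)[CH:1]=[CH2:2].CS[C:9](=[O:7])[SH:5]` makes one bond, H1-S5, and breaks two, H1-C1 and C2-O7. The step drawn here, read from left to right, is a Chugaev elimination. The reactant `CNC(=O)[CH2:1][CH2:2][O:7][C:9](=[S:5])SC` is an open chain with a different functional group at each end. At one end stands a secondary amide, whose nitrogen carries a methyl group and one hydrogen. The amide carbonyl carbon is bonded to C1, a methylene carbon, and H1 is one of the two hydrogens on C1. C1 is bonded to C2, another methylene carbon, and C2 carries O7, so the chain between the amide carbonyl and O7 consists of two carbons. O7 links the chain to C9, the central carbon of a dithiocarbonate group. C9 bears three substituents: O7 by a single bond, S5 by a double bond, and a methylthio group, whose sulfur is joined to C9 by a single bond on both sides of the reaction. Counted along the chain, H1 and S5 stand five bonds apart in the reactant, through C1, C2, O7 and C9. H1 moves from C1, the carbon next to the amide carbonyl, to S5, the thione sulfur. At the saddle point H1, C1, C2, O7, C9 and S5 form a ring of six atoms, with the amide carbonyl group s-cis to the forming C1-C2 double bond. C1-C2 rises to a double bond in `[CH2:2]=[CH:1]C(=O)NC`, which keeps the amide and its methyl group. In `CS[C:9](=[O:7])[SH:5]`, O7-C9 rises to a double bond and C9-S5 drops to a single bond, and S5 now bears the former H1. Barriers from the reactant at its lowest located minimum, in electronic energy, in the gas phase, on geometries optimised at B3LYP-D3(BJ)/def2-SVP. This step's barrier is 38.2 kcal/mol at B3LYP-D3(BJ)/def2-SVP and 43.0 kcal/mol at ωB97M-V/def2-TZVP: it moves by +4.8 kcal/mol. For that change the class's median is +6.2 kcal/mol over 73 steps computed alike; eight of ten lie between +5.4 kcal/mol and +7.7 kcal/mol; this step lies under the lower end of that span. A next step of this class computed alike: its barrier at B3LYP-D3(BJ)/def2-SVP plus the class's median, give or take 1.5 kcal/mol, is what to expect at ωB97M-V/def2-TZVP: it held in eight of ten or more of these steps. This step's own sum, 44.4 kcal/mol, misses its barrier at ωB97M-V/def2-TZVP by 1.4 kcal/mol: within the allowance; the allowance is the longer of the span's two sides, so a step beyond the span's nearer end can still lie within the allowance; without the median added the miss is 4.8 kcal/mol; this step is itself among the 73 steps counted.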